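What could the forecaster go on? It saw the drawn structures, the bonds that change, the level, the medium and the questions asked. It saw no number of the calculation.

What is drawn? The reaction is `[Cl:9][C:4][Cl:2].CCC(=O)[C:5]#[C:6]C(F)(F)F>>CCC(=O)[C:5]1=[C:6](C(F)(F)F)[C@:4]1([Cl:9])[Cl:2]`. Partner A is `[Cl:9][C:4][Cl:2]`, which bears Cl2, C4 and Cl9, and partner B is `CCC(=O)[C:5]#[C:6]C(F)(F)F`, which bears C5 and C6. In partner A, C4 carries Cl2 and Cl9 and nothing else. In partner B, C5 and C6 are joined by a triple bond, with the ketone on C5 and the trifluoromethyl group on C6. Two bonds must form, C4-C5 and C4-C6. The product draws C5-C6 as a double bond. That product holds a three-membered ring.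

As drawn, from left to right, this step is an addition of a singlet carbene to an alkyne (a cyclopropene forms).

What should the climb look like from the structures alone? The forecaster reasoned that the alkyne would be strongly electron-poor with these two groups on it. It reasoned that a mainly electrophilic carbene would meet such an alkyne with a weakened main orbital interaction. The forecaster concluded that three things would combine to set the free-energy barrier: a low intrinsic electronic barrier, the entropic cost of bringing two molecules together, and the deactivation by the two groups.

What should the forming bonds look like at the top? The forecaster reasoned that donation from the carbene lone pair into the empty orbital of the alkyne would gain weight. It expected the larger lobe of that orbital at C6, the carbon remote from the carbonyl. It also reasoned, mistakenly, that bonding at C6 would avoid placing positive character beside the carbonyl; electrophilic attack at C6 would in fact leave that character on C5, which bears the ketone. The forecaster expected C4-C6 to be the shorter bond at the transition state and C4-C5 to trail it.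

Where on the path should the top lie? The forecaster reasoned that an exothermic ring closure would put the transition state early. Both forming bonds should then stay far longer than in the product.

How high is the climb? For the energies that follow, barriers are counted from the separated molecules; unless something else is named they are given in free energy (low modes after Grimme, 1 atm), in the gas phase, at ωB97M-V/def2-TZVP//B3LYP-D3(BJ)/def2-SVP. Across the whole step the calculation gives a -50.0 kcal/mol reaction energy in free energy (low modes after Grimme, 1 atm) between the separate, relaxed molecules of the two sides at ωB97M-V/def2-TZVP//B3LYP-D3(BJ)/def2-SVP in the gas phase. Between the two ends it locates a transition state with a single imaginary frequency of 177i cm-1, and the path runs in one stage. The climb to that saddle point comes out as a 14.9 kcal/mol barrier in free energy (low modes after Grimme, 1 atm) above the separated molecules at ωB97M-V/def2-TZVP//B3LYP-D3(BJ)/def2-SVP in the gas phase. The blind forecast of 16.0 kcal/mol for the barrier in free energy (low modes after Grimme, 1 atm) above the separated molecules at ωB97M-V/def2-TZVP//B3LYP-D3(BJ)/def2-SVP in the gas phase came out 1.1 kcal/mol too high, which counts as a hit.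

How long are the forming bonds at that point? The optimised structure has C4-C5 measuring 2.81 Å at the transition state. The forecast of 2.55 Å for C4-C5 came out 0.26 Å too short. The second forming bond appears as C4-C6 measuring 2.35 Å. The forecast of 2.25 Å for C4-C6 came out 0.10 Å too short, which counts as a hit. For scale, the ring closes with C4-C5 measuring 1.47 Å at the product end of the path and C4-C6 measuring 1.46 Å.

What does it cost to bring the partners into that shape? The electronic distortion energy of partner B at B3LYP-D3(BJ)/def2-SVP in the gas phase, 3.3 kcal/mol, is larger than that of partner A, 0.0 kcal/mol. Against that cost stands an electronic interaction energy of -7.3 kcal/mol between the two distorted partners at the transition state at B3LYP-D3(BJ)/def2-SVP in the gas phase.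

What do the separate partners offer in orbitals? Partner A has the HOMO of partner A at -7.1 eV at B3LYP-D3(BJ)/def2-SVP and the LUMO of partner A at -3.4 eV at B3LYP-D3(BJ)/def2-SVP. Partner B has the HOMO of partner B at -7.8 eV at B3LYP-D3(BJ)/def2-SVP and the LUMO of partner B at -2.4 eV at B3LYP-D3(BJ)/def2-SVP. Across the pair the calculation finds a gap of 4.6 eV from the HOMO of partner A to the LUMO of partner B at B3LYP-D3(BJ)/def2-SVP and a gap of 4.4 eV from the HOMO of partner B to the LUMO of partner A at B3LYP-D3(BJ)/def2-SVP.

How does the motion across the saddle point divide between the two new bonds? C4-C5 makes up 23% of the stretching of the two forming bonds in the imaginary mode, and C4-C6 makes up 77% of the stretching of the two forming bonds in the imaginary mode.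

How far have the bonds come at the top? Charges are IAO charges and bond orders are Wiberg bond orders in the IAO basis, at B3LYP-D3(BJ)/def2-SVP. The bonds of the partners appear at the saddle point as C5-C6 with a bond order of 2.59 at the transition state, Cl9-C4 with a bond order of 1.28 and C4-Cl2 with a bond order of 1.27. The new bonds appear as C4-C5 with a bond order of 0.13 and C4-C6 with a bond order of 0.17. C4-C6 and C4-C5 are about equally far along at the transition state. The two forming bonds have made 13% of their change in bond order on average at the transition state. The blind forecast that the transition state would be early holds: this is an early transition state.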